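`CCC/[C:1](C)=[S+:8]/[O-:3].FC(F)(F)[C:4]#[CH:9]>>CCC[C@@:1]1(C)[S:8][O:3][CH:9]=[C:4]1C(F)(F)F`

`C/[C:1](C1OCCO1)=[S+:8]\[O-:3].FC(F)(F)[C:4]#[CH:9]>>C[C@@:1]1(C2OCCO2)[S:8][O:3][CH:9]=[C:4]1C(F)(F)F`

The two reactions shown share their class: either one, taken from left to right as drawn, is a 1,3-dipolar cycloaddition of a sulfine (a thiocarbonyl oxide) to an alkyne.

Same in both reactions: the alkyne partner, with its trifluoromethyl group on C4 and its hydrogen on C9, and the sulfine unit of C1, S8 and O3. Note for later: the left-hand side of each reaction is two separate molecules, the sulfine and the alkyne, with a formal plus charge on S8 and a formal minus charge on O3. The right-hand side is one molecule with no formal charges, built on a ring of five atoms that runs C1, S8, O3, C9, C4.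

New on the right: C1-C4 forms and O3-C9 forms. C1 is now bonded to the alkyne carbon with the trifluoromethyl group, and O3 to the one with the hydrogen. C1-S8 drops to a single bond. C4-C9 is a triple bond on the left-hand side and a double bond on the right-hand side. No connection between two atoms is gone outright.

The one changed group stands on C1: a propyl chain in the propyl member, and in the 1,3-dioxolan-2-yl member a ring joined through its carbon between the two ring oxygens. On both sides it sits directly on an atom whose bonds change: on the doubly bonded C1 on the left, and on the ring atom C1, next to S8 and C4, on the right.

A reaction energy is, for both members, the difference between the separate, relaxed molecules of the two sides, left-hand side subtracted from right-hand side; two reaction energies within 1.0 kcal/mol of each other are too close to call; otherwise the more negative one is named as the lower; only the medium changes; the reaction energies stay electronic and at B3LYP-D3(BJ)/def2-SVP; reactants and products keep their gas-phase structures, and the solvent model is applied to these in a single-point calculation.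

The propyl member has a reaction energy of -68.8 kcal/mol in the gas phase, the 1,3-dioxolan-2-yl member one of -73.1 kcal/mol: a difference of 4.3 kcal/mol, and the 1,3-dioxolan-2-yl member lies lower.

Taken in a conductor-like polarizable continuum model of toluene, the reaction energy is -66.1 kcal/mol in the propyl member's case and -70.6 kcal/mol in the 1,3-dioxolan-2-yl member's; the difference comes to 4.5 kcal/mol, and the lower value belongs to the 1,3-dioxolan-2-yl member.

On paper, the 1,3-dioxolan-2-yl member's reaction forwards and the propyl member's backwards add up to an exchange, whose energy is the 1,3-dioxolan-2-yl member's reaction energy less the propyl member's.

On going from the gas phase to the conductor-like model of toluene the reaction energy of the propyl member shifts by +2.7 kcal/mol, the one of the 1,3-dioxolan-2-yl member by +2.5 kcal/mol: the difference goes from -4.3 kcal/mol to -4.5 kcal/mol, a change of 0.2 kcal/mol.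

For this class the count runs over 566 pairs, which draw on 461 reactions: by size, reaction energies shift by 2.5 kcal/mol in the median and differences change by 0.3 kcal/mol; eight in ten differences change by no more than 0.5 kcal/mol; for the 435 pairs that can be ranked in the gas phase, the ranking in the conductor-like model of toluene is the same in 422, reversed in none and too close to call in 13; that count includes this pair.

On a further pair from this class, the difference in the gas phase is kept as the estimate in the conductor-like model of toluene, with 0.5 kcal/mol either way covering eight cases out of ten; of the 435 ranked pairs the ranking survives in 422; single reaction energies are shifted at least twice as much, 2.5 kcal/mol against 0.3 kcal/mol in the median; whether the continuum model is right in itself, these counts do not say.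

The rule, applied to this pair, misses by 0.2 kcal/mol, within the 0.5 kcal/mol allowed; and the 1,3-dioxolan-2-yl member keeps the lower reaction energy from the gas phase to the conductor-like model of toluene.

How often such an estimate holds was counted on some computed cases of the class; for further cases it may hold less often.

A basis as small as def2-SVP describes oxidised sulfur poorly. With the geometries unchanged, a better level, ωB97M-V/def2-TZVP, gives gas-phase reaction energies of -56.1 kcal/mol for the propyl member and -60.2 kcal/mol for the 1,3-dioxolan-2-yl member.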